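Start with the ring of atoms in which the bonds change. Go round it with me in `[H]/[N:7]=[CH:2]/[O:3][CH2:9][CH2:8]C#N`: N7, C2, O3, C9, C8 and the hydrogen H8. At the saddle point these six reacting atoms form a ring, and every bond that changes lies on it.

What has to happen for `[H]/[N:7]=[CH:2]/[O:3][CH2:9][CH2:8]C#N` to fall apart into `[CH2:9]=[CH:8]C#N` and `[NH2:7][CH:2]=[O:3]`? Read it off the drawing. H8 sits on C8, the carbon that also carries the cyano group. The bond C8-H8 breaks. The bond N7-H8 forms. The bond O3-C9 breaks, and that cuts the chain into two molecules. What is left behind adjusts: C9-C8 rises to a double bond, C2-O3 rises to a double bond, and N7-C2 drops to a single bond. Count them and you have six changes, one for each edge of the ring.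

Now the questions that a drawing leaves open. How high is the barrier of this step? And how much does that number move when the same saddle point and the same minima are handed to another functional and another basis set? You need a convention before any number means something: barriers are counted from the minimum at the reactant end of the path; unless something else is named they are given in electronic energy, in the gas phase, at B3LYP-D3(BJ)/def2-SVP.

With its own geometries, the calculation gives a 34.7 kcal/mol barrier in electronic energy above the minimum at the reactant end of the path at B3LYP-D3(BJ)/def2-SVP in the gas phase. What do the other levels make of these structures? Take them one functional at a time. Switching off the dispersion term gives a 35.1 kcal/mol barrier in electronic energy above the minimum at the reactant end of the path at B3LYP/def2-SVP//B3LYP-D3(BJ)/def2-SVP in the gas phase. Next, the calculation gives a 40.7 kcal/mol barrier in electronic energy above the minimum at the reactant end of the path at M06-2X/def2-TZVP//B3LYP-D3(BJ)/def2-SVP in the gas phase. The third single point gives a 39.8 kcal/mol barrier in electronic energy above the minimum at the reactant end of the path at ωB97M-V/def2-TZVP//B3LYP-D3(BJ)/def2-SVP in the gas phase.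

And where does the path end in energy? The starting level gives a reaction energy of -6.1 kcal/mol in electronic energy between the minima at the two ends of the path at B3LYP-D3(BJ)/def2-SVP in the gas phase. Then comes a reaction energy of -7.4 kcal/mol in electronic energy between the minima at the two ends of the path at B3LYP/def2-SVP//B3LYP-D3(BJ)/def2-SVP in the gas phase. After that you find a reaction energy of -0.6 kcal/mol in electronic energy between the minima at the two ends of the path at M06-2X/def2-TZVP//B3LYP-D3(BJ)/def2-SVP in the gas phase. The remaining level gives a reaction energy of -2.5 kcal/mol in electronic energy between the minima at the two ends of the path at ωB97M-V/def2-TZVP//B3LYP-D3(BJ)/def2-SVP in the gas phase.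

Now set each barrier against that of the starting level, keeping the order. As the calculation has it, going from B3LYP-D3(BJ)/def2-SVP to B3LYP/def2-SVP//B3LYP-D3(BJ)/def2-SVP, in electronic energy in the gas phase, moves the barrier, counted from the minimum at the reactant end of the path, by 0.4 kcal/mol, which counts as about the same. For the next functional, going from B3LYP-D3(BJ)/def2-SVP to M06-2X/def2-TZVP//B3LYP-D3(BJ)/def2-SVP, in electronic energy in the gas phase, raises the barrier, counted from the minimum at the reactant end of the path, by 6.0 kcal/mol. And for the third, going from B3LYP-D3(BJ)/def2-SVP to ωB97M-V/def2-TZVP//B3LYP-D3(BJ)/def2-SVP, in electronic energy in the gas phase, raises the barrier, counted from the minimum at the reactant end of the path, by 5.1 kcal/mol.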